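`CC(C)O[C:8](=[CH2:9])[CH2:5][N:2]=[N+:3]=[N-:4]`

Which bonds change in this step, between which labelled atoms, and what barrier does the step have? The reactant has an isopropoxy group on C8, and C8 has two methylene neighbours: C9, joined to it by a double bond, and C5, joined to it by a single bond and bearing the azide group through N2. As drawn, the step is `CC(C)O[C:8](=[CH2:9])[CH2:5][N:2]=[N+:3]=[N-:4]>>CC(C)O[C:8]([CH2:9][N:4]=[N+:3]=[N-:2])=[CH2:5]`. The step drawn here, read from left to right, is a [3,3]-sigmatropic shift of an allylic azide (Winstein rearrangement). The molecules on the two sides of this step are the same, though atoms have changed places: the step is degenerate. In the azide group of the reactant, N2 is bonded to C5, N3 in the middle carries the formal positive charge, and N4 at the outer end carries the formal negative charge. The new bond N4-C9 forms and N2-C5 breaks. C8-C9 drops to a single bond and C5-C8 rises to a double bond. The product bears the azide group on C9 through N4, N2 is now the outer nitrogen with the formal negative charge, and C5 is a methylene end. Electronic energies in the gas phase, barriers from the reactant at its lowest located minimum; both levels on geometries from B3LYP-D3(BJ)/def2-SVP. Between B3LYP/def2-SVP and B3LYP-D3(BJ)/def2-SVP this step's barrier moves by -1.5 kcal/mol: from 29.9 kcal/mol to 28.4 kcal/mol. In its class 141 steps are computed alike, median move -2.5 kcal/mol; eight of ten of those steps lie between -3.1 kcal/mol and -1.7 kcal/mol: this step lies over the upper end of that span. Take what B3LYP/def2-SVP gives for the barrier of a next step computed alike, add the class's median, and the result estimates the B3LYP-D3(BJ)/def2-SVP barrier within an allowance of 0.8 kcal/mol: among the steps counted the allowance covered eight of ten or more. Left as they are, this step's two barriers are 1.5 kcal/mol apart; once the median is added the distance is 1.0 kcal/mol (the sum: 27.4 kcal/mol): outside the allowance. The 141 steps counted include this step.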